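How does this step run, bond by bond: `COC(=O)[C@:1]12C[C@](C)(SC)[C@H:8]([CH:7]=[CH:3]1)[O:4][C:6]2=O>>COC(=O)[C:1]1=[CH:3][CH:7]=[CH:8][C@@](C)(SC)C1.O=[C:6]=[O:4]`?

Two bonds have to break, C1-C6 and C8-O4. Both of them tie the same two-atom bridge to the rest of the molecule. The step drawn here, read from left to right, is a retro-Diels-Alder loss of carbon dioxide from the bicyclic adduct of a 2-pyrone and an alkene.

Let us read the reactant slowly: `COC(=O)[C@:1]12C[C@](C)(SC)[C@H:8]([CH:7]=[CH:3]1)[O:4][C:6]2=O`. It is built on a six-membered carbon ring with a bridge across it. C1 is a quaternary carbon: it carries the ester group and is joined to C3, to C6 and to a ring methylene. That methylene leads on to the ring carbon with the methyl and methylthio groups, and this carbon is joined to C8. C8 holds a hydrogen and is joined to C7 and O4. On the other side of the ring, C7 and C3 lie between C8 and C1, joined by a double bond. The bridge runs from C1 through C6, which bears the carbonyl oxygen, and through O4 to C8.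

Cut C1-C6 and C8-O4 and the molecule falls into two parts. One is `O=[C:6]=[O:4]`, made of C6, O4 and the carbonyl oxygen; there O4-C6 rises to a double bond. The other is `COC(=O)[C:1]1=[CH:3][CH:7]=[CH:8][C@@](C)(SC)C1`. In it, C1-C3 rises to a double bond, C7-C8 rises to a double bond, and C3-C7 drops to a single bond. The ester group stays on C1, and the methyl and methylthio groups stay on their carbon.

Now for the path, and first the conventions it needs. What follows is electronic energy at B3LYP-D3(BJ)/def2-SVP in the gas phase wherever nothing else is named, with each barrier counted from the minimum at the reactant end of the path. By bond order is meant the Wiberg bond order in the IAO basis.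

The bonds to look at are C1-C6 and C8-O4. At 25% of the stretch of the path in which the bonds change the electronic energy at B3LYP-D3(BJ)/def2-SVP in the gas phase is 18.7 kcal/mol above the minimum at the reactant end of the path, with C1-C6 at 1.60 Å (bond order 0.82), C8-O4 at 1.91 Å (0.58).

Where does the transition state lie? The transition state lies at 49% of the stretch of the path in which the bonds change.

How high does it stand? The calculation gives a barrier of 24.4 kcal/mol in electronic energy above the minimum at the reactant end of the path at B3LYP-D3(BJ)/def2-SVP in the gas phase, and right beside it stands a barrier of 32.1 kcal/mol in electronic energy above the minimum at the reactant end of the path at ωB97M-V/def2-TZVP//B3LYP-D3(BJ)/def2-SVP in the gas phase.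

Now read C1-C6 and C8-O4 again, at the point next to it. At 50% of the stretch of the path in which the bonds change the electronic energy at B3LYP-D3(BJ)/def2-SVP in the gas phase is 24.4 kcal/mol above the minimum at the reactant end of the path, with C1-C6 at 1.79 Å (bond order 0.58), C8-O4 at 2.17 Å (0.26).

The point at 50% of that stretch is not the path's end: its energy stands 43.7 kcal/mol above the minimum at the product end of the path. The calculation finds a -19.3 kcal/mol reaction energy in electronic energy between the minima at the two ends of the path at B3LYP-D3(BJ)/def2-SVP in the gas phase.

Do C1-C6 and C8-O4 break together or one after the other? Along the path C1-C6 lags behind C8-O4.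

And where does each bond reach the middle of its change? C8-O4 reaches half of its change at 36% of the stretch of the path in which the bonds change, while C1-C6 reaches half of its change at 59% of that stretch.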